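`[CH:9]#[N+:7][NH-:3].Fc1cc(F)cc([C:8]#[CH:4])c1>>Fc1cc(F)cc(-[c:8]2[nH:3][n:7][cH:9][cH:4]2)c1`

`[CH:9]#[N+:7][NH-:3].Fc1c(F)c(F)c([C:8]#[CH:4])c(F)c1F>>Fc1c(F)c(F)c(-[c:8]2[nH:3][n:7][cH:9][cH:4]2)c(F)c1F`

As drawn, from left to right, either reaction is a 1,3-dipolar cycloaddition of a nitrile imine to an alkyne.

The dipole is the same in both reactions: the parent nitrile imine, a chain of C9, N7 and N3, with a hydrogen on C9, a hydrogen on N3, a positive charge on N7 and a negative charge on N3. C9 and N7 are joined by a triple bond as drawn. The alkyne is terminal in both: C4 carries a hydrogen, C8 carries the aryl group, and C4-C8 is the triple bond. Two new bonds form, C9-C4 and N3-C8, one at each end of the dipole and one at each end of the alkyne. No bond is drawn as breaking. C9-N7 is drawn as a double bond in the product, and C4-C8 as well.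

The one thing changed is the aryl group on C8. The 3,5-difluorophenyl member has fluorine on the two meta carbons of that ring and hydrogen on the other three open positions. The pentafluorophenyl member has fluorine on all five open positions. That ring is attached directly to C8, an atom that takes on a new bond in the reaction, with N3 as its new neighbour. Each product is a pyrazole: a five-membered ring of C8, N3, N7, C9 and C4, with the hydrogen still on N3 and the aryl group on C8, next to that nitrogen.

For either member a barrier is the height above the separated molecules; every barrier below is an electronic energy in the gas phase; the energies at both levels rest on the geometries optimised at B3LYP-D3(BJ)/def2-SVP; a gap is called only where it is larger than 1.0 kcal/mol.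

At B3LYP-D3(BJ)/def2-SVP, the 3,5-difluorophenyl member has a barrier of 4.8 kcal/mol and the pentafluorophenyl member one of 3.7 kcal/mol; the pentafluorophenyl member's is the lower by 1.1 kcal/mol.

At ωB97M-V/def2-TZVP the calculation gives 8.0 kcal/mol for the 3,5-difluorophenyl member and 7.4 kcal/mol for the pentafluorophenyl member: the two lie 0.6 kcal/mol apart, too close to call.

Going from B3LYP-D3(BJ)/def2-SVP to ωB97M-V/def2-TZVP, the barrier of the 3,5-difluorophenyl member moves by +3.2 kcal/mol, that of the pentafluorophenyl member by +3.7 kcal/mol; taken as the pentafluorophenyl member's barrier less the 3,5-difluorophenyl member's, the gap is -1.1 kcal/mol at B3LYP-D3(BJ)/def2-SVP and -0.6 kcal/mol at ωB97M-V/def2-TZVP, a move of 0.5 kcal/mol.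

Among 83 counted pairs that 97 reactions of the class form, barriers move by 3.4 kcal/mol in the median, gaps by 0.2 kcal/mol, each taken without its sign; in eight of ten pairs the gap moves by 0.8 kcal/mol at most; the order that is called at B3LYP-D3(BJ)/def2-SVP, in 36 pairs, stands at ωB97M-V/def2-TZVP in 30, is turned round in none and is too close to call in 6; this pair is one of those counted.

Turning to a further pair of the class, the estimate of the gap at ωB97M-V/def2-TZVP is the gap at B3LYP-D3(BJ)/def2-SVP, to within 0.8 kcal/mol in eight cases of ten; a barrier by itself moves by 3.4 kcal/mol in the median, at least twice as far as a gap (0.2 kcal/mol); these numbers are on the change of level alone, not on how true either level is.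

For this pair the gap's move is 0.5 kcal/mol: within the 0.8 kcal/mol that covers eight cases of ten; the pentafluorophenyl member has the lower barrier at B3LYP-D3(BJ)/def2-SVP; at ωB97M-V/def2-TZVP the two are too close to call.

How often such an estimate holds was counted on some computed cases of the class; for further cases it may hold less often.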